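Which bonds have to be made and broken here, between which labelled atoms? Read them off the step as drawn: `CCc1ccc(/[C:6]([N:5]=[N+:8]=[N-:9])=[N:4]\C)cc1>>CCc1ccc(-[c:6]2[n:5][n:8][n:9][n:4]2C)cc1`. The step drawn here, read from left to right, is an azide-tetrazole ring closure.

You make one bond, N4-N9, and the drawing shows none that breaks. In one Kekulé drawing of the product, N4-C6 and N5-N8 each drop to a single bond and C6-N5 rises to a double bond. What are you looking at on the left? An imidoyl azide: C6 is double-bonded to N4 and singly bonded to N5, and N5 starts the azide chain of N5, N8 and N9, with a formal plus charge on N8 and a formal minus charge on N9. And on the right? A tetrazole, a five-membered ring of C6, N5, N8, N9 and N4, with four nitrogens and one carbon, drawn with no formal charges. What sits at the reacting atoms? N4 carries a methyl group, N9 ends the azide chain with no substituent, and C6 carries a phenyl ring with an ethyl group para to it.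

The comparison is of electronic energies in the gas phase; one set of geometries, optimised at B3LYP-D3(BJ)/def2-SVP, serves both levels; a reaction energy is the difference between the reactant and the product, each at its lowest located minimum. At B3LYP-D3(BJ)/def2-SVP this step's reaction energy is -18.2 kcal/mol; at ωB97M-V/def2-TZVP it is -23.6 kcal/mol: the reaction energy shifts by -5.4 kcal/mol. Within the class, over 401 counted steps, shifts run from -6.2 kcal/mol to -5.1 kcal/mol in eight cases of ten, with a median of -5.7 kcal/mol; this step is among those counted and lies inside that span. For a further step of this class, the class's rule gives that step's reaction energy at ωB97M-V/def2-TZVP as the one at B3LYP-D3(BJ)/def2-SVP less 5.7 kcal/mol, allowing 0.6 kcal/mol, as far as that span reaches from the median; such a margin covers the move from one level to the other and says nothing of the error left at the second. This step by the rule: -18.2 kcal/mol less 5.7 kcal/mol comes to -23.9 kcal/mol; the value computed at ωB97M-V/def2-TZVP is -23.6 kcal/mol; the difference, 0.3 kcal/mol, is inside the margin.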